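What does the step `C1[C@@H]2N[C@@H]2[CH2:6][O:8]1>>C1[C@@H]2N[C@@H]2[C-:6]=[O+:8]1.[H][H]` do to its atoms, and how high is its barrier? H6a-H6b forms. C6-H6a breaks, C6-H6b breaks, and O8-C6 rises to a double bond. A class means here the same pattern of bonds that form, break or change their order, between the same elements; its members are steps of two public data sets, computed anew.

The reactant `C1[O:8][CH2:6][C@H]2N[C@@H]12` is a saturated bicycle of six heavy atoms: four carbons, one oxygen and one nitrogen. A five-membered ring holds O8, C6, two methine carbons and an unlabelled methylene carbon. The two methine carbons are bonded to each other and share the nitrogen, which bears one hydrogen, so a three-membered aziridine ring is fused to the five-membered ring along their common bond. Both methine carbons are stereocentres as drawn, and no bond at either of them changes. C6 is a methylene carbon: it carries H6a and H6b, and its two remaining bonds go to O8 and to one of the methine carbons. O8 is an ether oxygen, bonded to C6 and to the unlabelled methylene carbon. Neither atom bears a formal charge in the reactant.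

Both hydrogens leave the same carbon, and they depart as one molecule, `[H][H]`. At the saddle point C6, H6a and H6b form a three-membered ring, and O8-C6 lies outside it. New in `[C-:6]1=[O+:8]C[C@@H]2N[C@H]12` is the double bond between C6 and O8: C6 now bears no hydrogen and a formal negative charge, O8 a formal positive charge, and both rings stay closed.

Gas phase, electronic energies, barriers from the minimum at the reactant end of the path; the geometries come from B3LYP-D3(BJ)/def2-SVP. From M06-2X/def2-TZVP to ωB97M-V/def2-TZVP this step's barrier goes from 92.3 kcal/mol to 89.7 kcal/mol: by -2.6 kcal/mol. Of its class 75 steps are computed alike: for them that move has a median of -2.8 kcal/mol, and eight of ten lie between -3.0 kcal/mol and -2.5 kcal/mol: this step lies inside that span. For a next step of this class computed alike: add the class's median to the barrier at M06-2X/def2-TZVP and allow for 0.3 kcal/mol: in eight of ten or more of these steps the sum lay that near the barrier at ωB97M-V/def2-TZVP. This step's own sum, 89.5 kcal/mol, misses its barrier at ωB97M-V/def2-TZVP by 0.2 kcal/mol: within the allowance; with nothing added the two barriers lie 2.6 kcal/mol apart; this step is one of the 75 steps counted.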